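`CC(=O)O[C@H:1]([CH2:3][CH:6]=[CH2:5])[CH:7]=[CH2:2]>>CC(=O)O/[CH:1]=[CH:7]/[CH2:2][CH2:5][CH:6]=[CH2:3]`

`C1CC1[C@H:1]([CH2:3][CH:6]=[CH2:5])[CH:7]=[CH2:2]>>C1CC1/[CH:1]=[CH:7]/[CH2:2][CH2:5][CH:6]=[CH2:3]`

One class holds both reactions shown: taken from left to right as drawn, either one is a Cope rearrangement.

The single change between the two structures is the group on C1: the acetoxy member carries an acetoxy group there, bound through its ester oxygen, and the cyclopropyl member carries a cyclopropyl ring, bound through one of its three ring carbons. On the left-hand side of each reaction stands an open-chain diene whose stereocentre is C1, which bears that group, a hydrogen, a vinyl unit made of C7 and C2, and an allyl unit made of C3, C6 and C5. On the right-hand side stands an isomeric open-chain diene with no stereocentre, in which C2 and C5 are two neighbouring methylene carbons. The bond changes are the same in both members. C5-C2 forms and C3-C1 breaks. C6-C3 rises to a double bond, and C1-C7 rises to a double bond. C5-C6 drops to a single bond, and C7-C2 drops to a single bond. On both sides of both reactions, the changed group sits directly on C1, an atom whose bonds change. On the left-hand side, C1 is a saturated carbon; on the right-hand side, it is an alkene carbon, with the group drawn trans to C2 across C1-C7.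

What is compared throughout is the electronic reaction energy in the gas phase; the four numbers rest on the structures optimised at B3LYP-D3(BJ)/def2-SVP; which member has the lower, that is the more negative, reaction energy is said only for differences above 1.0 kcal/mol; right-hand side less left-hand side, taken between the reactant and the product, each at its lowest located minimum: that is either member's reaction energy.

Taken at B3LYP/def2-SVP, the reaction energy is -2.6 kcal/mol in the acetoxy member's case and -4.6 kcal/mol in the cyclopropyl member's, so that the cyclopropyl member lies 2.0 kcal/mol lower.

For the reaction energy at B3LYP-D3(BJ)/def2-SVP the calculation returns -0.8 kcal/mol for the acetoxy member and -3.0 kcal/mol for the cyclopropyl member; the cyclopropyl member's reaction energy is the lower of the two, by 2.2 kcal/mol.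

The cyclopropyl member's reaction energy less the acetoxy member's equals the energy of an exchange on paper, in which the cyclopropyl member's reaction runs forwards and the acetoxy member's backwards.

Between B3LYP/def2-SVP and B3LYP-D3(BJ)/def2-SVP the shifts in reaction energy are +1.8 kcal/mol for the acetoxy member, +1.6 kcal/mol for the cyclopropyl member: the difference goes from -2.0 kcal/mol to -2.2 kcal/mol, a change of 0.2 kcal/mol.

From 192 reactions of this class 249 pairs were formed and counted: 0.9 kcal/mol is the median size of a difference's change, 1.2 kcal/mol that of a reaction energy's shift; in eight pairs out of ten the change is 1.7 kcal/mol or less; of 201 pairs with a lower member at B3LYP/def2-SVP, that member is still the lower at B3LYP-D3(BJ)/def2-SVP in 160, the other one in 2, and the call is too close in 39; that count includes this pair.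

In the case of one more pair from this class, take the difference at B3LYP-D3(BJ)/def2-SVP to be its value at B3LYP/def2-SVP: within 1.7 kcal/mol of that value eight times out of ten; the ranking is kept in 160 of 201 ranked pairs; for a single reaction energy the median shift is 1.2 kcal/mol, above the difference's 0.9 kcal/mol yet under two times that; whether either level is right in itself, these counts do not say.

This pair's own difference changes by 0.2 kcal/mol between the two settings, within the rule's 1.7 kcal/mol; and the cyclopropyl member keeps the lower reaction energy from B3LYP/def2-SVP to B3LYP-D3(BJ)/def2-SVP.

How often such an estimate holds was counted on some computed cases of the class; for further cases it may hold less often.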